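At the reactant end of the path stand two separate partners, a nitrone and a nitrile, and no ring is present yet. The step as drawn is `C/[N+:8]([O-:3])=[CH:2]/C#N.COC(=O)[C:4]#[N:5]>>COC(=O)[C:4]1=[N:5][C@@H:2](C#N)[N:8](C)[O:3]1`.

In the nitrone, N8 carries a methyl group and the formal positive charge, O3 carries the formal negative charge, and C2 bears a hydrogen and a cyano group and is joined to N8 by a double bond. The three atoms C2, N8 and O3 make up a chain with N8 in the middle. In the nitrile, C4 carries the methyl ester group and is joined to N5 by a triple bond.

The step drawn here, read from left to right, is a 1,3-dipolar cycloaddition of a nitrone to a nitrile.

Two bonds form, C2-N5 and O3-C4. Each end of the chain C2, N8, O3 is thereby tied to one end of the unit C4, N5, so a ring closes. The product holds a ring of five atoms, which reads O3, C4, N5, C2, N8 in turn. As drawn, C2-N8 drops to a single bond and N5-C4 drops to a double bond. The cyano group, the ester group and the methyl group on N8 are drawn alike on both sides. C2 ends with four different neighbours, and the drawing fixes its configuration.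

In what follows, energies are given in electronic energy at B3LYP-D3(BJ)/def2-SVP in the gas phase, unless something else is named, and a barrier is counted from the complex of the two partners. For the bonds, the charges are IAO charges and the bond orders are of Wiberg's kind, in the IAO basis.

The atom pairs to watch are C2 with N5 and O3 with C4: 26% into the stretch of the path in which the bonds change, the electronic energy at B3LYP-D3(BJ)/def2-SVP in the gas phase stands at 15.4 kcal/mol above the complex of the two partners; C2-N5 is 2.32 Å long (bond order 0.14), O3-C4 is 2.13 Å long (0.18).

How high is the barrier of this step? The computed answer is a barrier in electronic energy above the complex of the two partners at B3LYP-D3(BJ)/def2-SVP in the gas phase that comes to 22.5 kcal/mol. Beside it stands a barrier in electronic energy above the complex of the two partners at ωB97M-V/def2-TZVP//B3LYP-D3(BJ)/def2-SVP in the gas phase that comes to 21.6 kcal/mol.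

Where does the transition state lie? The transition state lies at 53% of the stretch of the path in which the bonds change.

How far have the forming bonds come at that point? The two forming bonds have made 41% of their change in bond order at the transition state, on average: by that measure (under 40% early, over 60% late) it is central; where it lies on the way, in per cent of the stretch, is another measure. The path runs in one stage.

Turn once again to the pairs C2 with N5 and O3 with C4: 97% into the stretch of the path in which the bonds change, the electronic energy at B3LYP-D3(BJ)/def2-SVP in the gas phase stands at 3.8 kcal/mol below the complex of the two partners; C2-N5 is 1.55 Å long (bond order 0.92), O3-C4 is 1.39 Å long (1.02).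

At 97% of that stretch the path is not yet at its end: the energy there lies 7.4 kcal/mol above the minimum at the product end of the path. Over the whole path the calculation arrives at a reaction energy in electronic energy between the minima at the two ends of the path at B3LYP-D3(BJ)/def2-SVP in the gas phase that comes to -11.2 kcal/mol.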